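`C[C:6]#[N+:3][O-:4].CO[C:7]1=[CH:5]CCC1=O`

I start with the bonds. C6-C5 forms. O4-C7 forms. Those are the two new bonds, and no bond is cut outright. C6-N3 drops to a double bond, as drawn. C5-C7 drops to a single bond. The partners are `C[C:6]#[N+:3][O-:4]` and `CO[C:7]1=[CH:5]CCC1=O`. C6, N3 and O4 come from one molecule, C5 and C7 from the other. The reacting atoms close a ring of five at the saddle point, and the outcome is `CO[C@@:7]12C(=O)CC[C@@H:5]1[C:6](C)=[N:3][O:4]2`. C7 carries the methoxy group and sits next to the ketone carbon. C5 carries a hydrogen.

Now the question. How high is the barrier? And which number do I mean when I say that? I fix a convention before anything else: what follows is electronic energy at ωB97M-V/def2-TZVP on geometries from B3LYP-D3(BJ)/def2-SVP in the gas phase wherever nothing else is named, with each barrier counted from the separated molecules. On that footing I get a barrier of 12.4 kcal/mol in electronic energy above the separated molecules at ωB97M-V/def2-TZVP//B3LYP-D3(BJ)/def2-SVP in the gas phase.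

That is the bare starting number. Next I change the kind of energy. Zero-point energy is the vibrational energy that a molecule keeps even in its lowest vibrational state. With it included I have a barrier of 13.3 kcal/mol in electronic energy with zero-point energy above the separated molecules at ωB97M-V/def2-TZVP//B3LYP-D3(BJ)/def2-SVP in the gas phase. As for the step itself, going from electronic energy to electronic energy with zero-point energy at B3LYP-D3(BJ)/def2-SVP in the gas phase moves the barrier, counted from the separated molecules, by 0.8 kcal/mol, which counts as about the same. Enthalpy is next, and here I find a barrier of 12.8 kcal/mol in enthalpy above the separated molecules at ωB97M-V/def2-TZVP//B3LYP-D3(BJ)/def2-SVP in the gas phase.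

What does free energy do to the same saddle point? The calculation gives a barrier of 25.3 kcal/mol in free energy (harmonic, 1 atm) above the separated molecules at ωB97M-V/def2-TZVP//B3LYP-D3(BJ)/def2-SVP in the gas phase. Put as a shift, going from electronic energy to free energy (harmonic, 1 atm) at B3LYP-D3(BJ)/def2-SVP in the gas phase raises the barrier, counted from the separated molecules, by 12.9 kcal/mol. I treat the low modes differently and obtain a barrier of 25.6 kcal/mol in free energy (low modes after Grimme, 1 atm) above the separated molecules at ωB97M-V/def2-TZVP//B3LYP-D3(BJ)/def2-SVP in the gas phase.

Now I keep the geometries and swap the level. What does each one say? Side by side, with the saddle point and the minima on both sides kept as optimised at B3LYP-D3(BJ)/def2-SVP, the barrier in electronic energy above the separated molecules in the gas phase comes to 5.4 kcal/mol at B3LYP-D3(BJ)/def2-SVP, 12.8 kcal/mol at B3LYP/6-31G(d), 4.7 kcal/mol at B3LYP-D3(BJ)/6-31G(d), 10.1 kcal/mol at ωB97X-D/def2-SVP and 12.4 kcal/mol at ωB97M-V/def2-TZVP. I take the shifts one by one. On the one hand, in electronic energy in the gas phase, the change from B3LYP-D3(BJ)/def2-SVP to B3LYP/6-31G(d)//B3LYP-D3(BJ)/def2-SVP raises the barrier, counted from the separated molecules, by 7.3 kcal/mol. Next, in electronic energy in the gas phase, the change from B3LYP-D3(BJ)/def2-SVP to B3LYP-D3(BJ)/6-31G(d)//B3LYP-D3(BJ)/def2-SVP moves the barrier, counted from the separated molecules, by 0.8 kcal/mol, which counts as about the same. And then, in electronic energy in the gas phase, the change from B3LYP-D3(BJ)/def2-SVP to ωB97X-D/def2-SVP//B3LYP-D3(BJ)/def2-SVP raises the barrier, counted from the separated molecules, by 4.7 kcal/mol.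

One choice is still open: the standard state of the free energy. With the low modes after Grimme the computed value is a barrier of 23.7 kcal/mol in free energy (low modes after Grimme, 1 M) above the separated molecules at ωB97M-V/def2-TZVP//B3LYP-D3(BJ)/def2-SVP in the gas phase. With the harmonic treatment I end at a barrier of 23.4 kcal/mol in free energy (harmonic, 1 M) above the separated molecules at ωB97M-V/def2-TZVP//B3LYP-D3(BJ)/def2-SVP in the gas phase.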